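In `[cH:4]1[cH:6][n:3][n:5][cH:8][n:11]1.CC(C)(C)[CH:10]=[CH2:9]>>CC(C)(C)[C@H:10]1[C@@H:6]2[CH:4]=[N:11][C@@H:8]([N:5]=[N:3]2)[CH2:9]1`, which bonds have to be made and broken between the labelled atoms?

The step drawn here, read from left to right, is a Diels-Alder reaction of an azine with an alkene. Two bonds form, C6-C10 and C8-C9, and no bond breaks outright. Each new bond joins a ring carbon of the azine to a carbon of the alkene.

Take the azine, `[cH:4]1[cH:6][n:3][n:5][cH:8][n:11]1`, a six-membered ring of three carbons and three nitrogens. Read round the ring from C6 and you meet N3, N5, C8, N11 and C4, and then C6 again. N3 and N5 are neighbours, and N11 stands between C8 and C4. C6 and C8 are separated by two atoms on either path round the ring: N3 and N5 on one path, C4 and N11 on the other. C4, C6 and C8 each bear one hydrogen, and the three nitrogens bear none.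

The alkene, `[CH2:9]=[CH:10]C(C)(C)C`, has a methylene end, C9, and a second carbon, C10, which bears one hydrogen and a tert-butyl group. C10-C9 drops to a single bond. The methylene end goes to C8, and the carbon with the tert-butyl group goes to C6.

Within the azine ring, N3-N5 rises to a double bond, and C4-N11 rises to a double bond. C6-N3, N5-C8, C4-C6 and C8-N11 each drop to a single bond.

The product, `CC(C)(C)[C@@H:10]1[CH2:9][C@H:8]2[N:11]=[CH:4][C@@H:6]1[N:3]=[N:5]2`, is bicyclic. C6 and C8 are its bridgeheads, each bearing one hydrogen, and three bridges of two atoms link them: N3 and N5, C4 and N11, C10 and C9. Any two of these bridges close a six-membered ring with the bridgeheads.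

B3LYP-D3(BJ)/def2-SVP for energies, geometries and harmonic frequencies alike, ideal gases at 298.15 K and 1 atm each; in this class two molecules meet at the saddle point, and barriers count from the separated molecules. The Gibbs free energy of activation is the electronic barrier plus the changes in zero-point energy and thermal enthalpy, plus the entropy term, which is minus the temperature times the change in entropy. A correction of +15.4 kcal/mol leads from 16.9 kcal/mol in electronic energy to 32.3 kcal/mol in free energy. By itself the entropy term is +14.4 kcal/mol: two molecules that moved freely are one unit at the saddle point, and that motion is now vibration. 223 reactions of the class are counted: their median correction is +16.0 kcal/mol, and four of five run from +15.1 kcal/mol to +17.0 kcal/mol; here it lies inside that range. Adding 16.0 kcal/mol to the electronic barrier of each of these reactions gave the one in free energy to within 1.0 kcal/mol in at least four cases in five: the margin to keep. Here: 16.9 kcal/mol plus 16.0 kcal/mol makes 32.9 kcal/mol, against 32.3 kcal/mol computed: 0.6 kcal/mol apart, inside the margin.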